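`C[C:6](=[CH2:2])[O:5][CH2:1][C:9]#[C:8]c1ccncc1`

In the reactant, O5 links two carbon chains. On one side it is bonded to C6, which carries a methyl group and a double bond to the terminal methylene C2. On the other side it is bonded to the methylene C1, which is joined to the alkyne carbon C9; C9 is triply bonded to C8, and C8 carries a pyridine ring. The reaction as drawn is `C[C:6](=[CH2:2])[O:5][CH2:1][C:9]#[C:8]c1ccncc1>>C[C:6]([CH2:2][C:8](c1ccncc1)=[C:9]=[CH2:1])=[O:5]`. Read from the drawing, C2-C8 forms and O5-C1 breaks. C6-O5 rises to a double bond, C1-C9 rises to a double bond, and C2-C6 drops to a single bond, while C9-C8 is drawn triple on the left and double on the right. On the right, C8 holds the pyridine ring and the methylene C2, C2 is bonded to the carbonyl carbon C6, and C1 ends the allene chain. The step drawn here, read from left to right, is a propargyl Claisen-type [3,3]-sigmatropic rearrangement to an allene. At the saddle point the reacting atoms form a ring of six atoms.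

How high is the barrier of this step, and how far does its value differ from level to level? What does the dispersion term do to it? The saddle point and the minima on both sides were optimised at B3LYP-D3(BJ)/def2-SVP, and each further level is a single point on those structures. The setting, unless another is named: electronic energy, B3LYP-D3(BJ)/def2-SVP, the gas phase, with a barrier measured from the reactant at its lowest located minimum.

The dispersion term comes first: at B3LYP-D3(BJ)/def2-SVP, in electronic energy, the D3(BJ) dispersion term lowers the barrier, counted from the reactant at its lowest located minimum, by 4.5 kcal/mol. With a change of both functional and basis set, going from B3LYP-D3(BJ)/def2-SVP to PBE0-D3(BJ)/def2-TZVP//B3LYP-D3(BJ)/def2-SVP, in electronic energy in the gas phase, moves the barrier, counted from the reactant at its lowest located minimum, by 0.7 kcal/mol: the two values count as about the same. For the next functional on that same basis set, going from B3LYP-D3(BJ)/def2-SVP to ωB97M-V/def2-TZVP//B3LYP-D3(BJ)/def2-SVP, in electronic energy in the gas phase, raises the barrier, counted from the reactant at its lowest located minimum, by 4.5 kcal/mol. The remaining functional comes with a basis set of its own: going from B3LYP-D3(BJ)/def2-SVP to ωB97X-D/6-311+G(d,p)//B3LYP-D3(BJ)/def2-SVP, in electronic energy in the gas phase, raises the barrier, counted from the reactant at its lowest located minimum, by 3.8 kcal/mol. For the barrier itself, keeping the structures of the saddle point and of the minima on both sides as B3LYP-D3(BJ)/def2-SVP gave them, the barrier in electronic energy above the reactant at its lowest located minimum in the gas phase is 28.3 kcal/mol at B3LYP-D3(BJ)/def2-SVP, 32.8 kcal/mol at B3LYP/def2-SVP, 29.0 kcal/mol at PBE0-D3(BJ)/def2-TZVP, 32.8 kcal/mol at ωB97M-V/def2-TZVP and 32.1 kcal/mol at ωB97X-D/6-311+G(d,p).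

What of the energy between the two ends of the step? The path from reactant to product has a reaction energy that comes to -25.1 kcal/mol in electronic energy between the reactant and the product, each at its lowest located minimum at B3LYP-D3(BJ)/def2-SVP in the gas phase. The first single point yields a reaction energy that comes to -20.5 kcal/mol in electronic energy between the reactant and the product, each at its lowest located minimum at B3LYP/def2-SVP//B3LYP-D3(BJ)/def2-SVP in the gas phase. The next single point gives a reaction energy that comes to -24.8 kcal/mol in electronic energy between the reactant and the product, each at its lowest located minimum at PBE0-D3(BJ)/def2-TZVP//B3LYP-D3(BJ)/def2-SVP in the gas phase, and the one after it gives a reaction energy that comes to -24.0 kcal/mol in electronic energy between the reactant and the product, each at its lowest located minimum at ωB97M-V/def2-TZVP//B3LYP-D3(BJ)/def2-SVP in the gas phase. The remaining single point closes the series with a reaction energy that comes to -26.4 kcal/mol in electronic energy between the reactant and the product, each at its lowest located minimum at ωB97X-D/6-311+G(d,p)//B3LYP-D3(BJ)/def2-SVP in the gas phase.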